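A: In `COC(=O)[C:4]1=[CH:2][C@H:6]2C[C@@](C)(SC)[C@@H:1]1[O:9][C:3]2=O` the ester group sits on C4, which is drawn double to C2. C1 carries O9 and stands next to the quaternary carbon with the methyl and methylthio groups. C6 carries the carbonyl carbon C3, so a bridge of O9 and C3 links C1 to C6.

B: And the step as drawn?

A: The step is `COC(=O)[C:4]1=[CH:2][C@H:6]2C[C@@](C)(SC)[C@@H:1]1[O:9][C:3]2=O>>COC(=O)[C:4]1=[CH:1][C@](C)(SC)C[CH:6]=[CH:2]1.O=[C:3]=[O:9]`.

A: As drawn, from left to right, this step is a retro-Diels-Alder loss of carbon dioxide from the bicyclic adduct of a 2-pyrone and an alkene.

B: Which bonds change?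

A: C6-C3 breaks, and C1-O9 breaks. C6-C2 rises to a double bond, and C4-C1 rises to a double bond. C2-C4 drops to a single bond, and O9-C3 rises to a double bond.

B: What would one expect from the structures alone?

A: The forecaster reasoned that the quaternary carbon would keep the product a simple diene. The forecaster expected the driving force to come from the new carbon-oxygen pi bond of the departing molecule and from new conjugation with the ester-bearing alkene. It expected a downhill step from these gains. For the barrier, the forecaster pictured both bonds stretching at once. The forecaster reasoned that the ester and the bridgehead hydrogen should lower the cost somewhat.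

B: How high is the barrier, and from where is it counted?

A: Barriers are counted from the reactant at its lowest located minimum; unless something else is named they are given in electronic energy, in the gas phase, at ωB97M-V/def2-TZVP//B3LYP-D3(BJ)/def2-SVP. On that count, the calculation finds a barrier in electronic energy above the reactant at its lowest located minimum at ωB97M-V/def2-TZVP//B3LYP-D3(BJ)/def2-SVP in the gas phase that comes to 37.6 kcal/mol. On the barrier, the blind forecast of 30.0 kcal/mol for the barrier in electronic energy above the reactant at its lowest located minimum at ωB97M-V/def2-TZVP//B3LYP-D3(BJ)/def2-SVP in the gas phase was 7.6 kcal/mol too low.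

B: Is there another starting point?

A: The path has a minimum at its reactant end. Counted from there, the calculation has a barrier in electronic energy above the minimum at the reactant end of the path at ωB97M-V/def2-TZVP//B3LYP-D3(BJ)/def2-SVP in the gas phase that comes to 34.7 kcal/mol.

B: And with other levels on the same geometries?

A: Keeping the structures of the saddle point and of the minima on both sides as B3LYP-D3(BJ)/def2-SVP gave them, the barrier in electronic energy above the reactant at its lowest located minimum in the gas phase is 31.0 kcal/mol at B3LYP-D3(BJ)/def2-SVP, 38.0 kcal/mol at M06-2X/def2-TZVP, 36.0 kcal/mol at PBE0-D3(BJ)/def2-SVP, 34.6 kcal/mol at ωB97X-D/6-311+G(d,p) and 37.6 kcal/mol at ωB97M-V/def2-TZVP.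

B: Set against the level of the geometries?

A: Taking each in turn, going from B3LYP-D3(BJ)/def2-SVP to M06-2X/def2-TZVP//B3LYP-D3(BJ)/def2-SVP, in electronic energy in the gas phase, raises the barrier, counted from the reactant at its lowest located minimum, by 7.0 kcal/mol. Next, going from B3LYP-D3(BJ)/def2-SVP to PBE0-D3(BJ)/def2-SVP//B3LYP-D3(BJ)/def2-SVP, in electronic energy in the gas phase, raises the barrier, counted from the reactant at its lowest located minimum, by 5.0 kcal/mol. Finally, going from B3LYP-D3(BJ)/def2-SVP to ωB97X-D/6-311+G(d,p)//B3LYP-D3(BJ)/def2-SVP, in electronic energy in the gas phase, raises the barrier, counted from the reactant at its lowest located minimum, by 3.6 kcal/mol.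

B: Where does the step lead?

A: The path shows a reaction energy of -9.2 kcal/mol in electronic energy between the minima at the two ends of the path at ωB97M-V/def2-TZVP//B3LYP-D3(BJ)/def2-SVP in the gas phase. It also shows a reaction energy of -12.7 kcal/mol in electronic energy between the minima at the two ends of the path at B3LYP-D3(BJ)/def2-SVP in the gas phase. The step ends on a reaction energy of -2.1 kcal/mol in electronic energy between the separate, relaxed molecules of the two sides at ωB97M-V/def2-TZVP//B3LYP-D3(BJ)/def2-SVP in the gas phase. The blind forecast of -14.0 kcal/mol for the reaction energy in electronic energy between the separate, relaxed molecules of the two sides at ωB97M-V/def2-TZVP//B3LYP-D3(BJ)/def2-SVP in the gas phase was 11.9 kcal/mol too low.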